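`CC(C)(C)[N+:7](=[CH2:3])[O-:5].N#C[C:4]#[C:9]C#N`

Let me start from the bonds. C3-C4 forms. O5-C9 forms. Nothing is marked as breaking. I write the two molecules down: `CC(C)(C)[N+:7](=[CH2:3])[O-:5]` and `N#C[C:4]#[C:9]C#N`. The ring I am heading for is `CC(C)(C)[N:7]1[CH2:3][C:4](C#N)=[C:9](C#N)[O:5]1`.

I read the drawings atom by atom. In the nitrone, C3 is a methylene end, doubly bonded to N7. N7 carries the formal positive charge and the tert-butyl group. O5 carries the formal negative charge and is bonded to N7 alone. In the alkyne, C4 and C9 share a triple bond, and each holds one cyano group. That partner reads the same from either end.

Now the product. C3 is joined to C4, and O5 is joined to C9. The ring runs N7, C3, C4, C9, O5 and back to N7, five atoms as drawn. C3-N7 drops to a single bond. C4-C9 goes from triple to double in the drawing. The formal charges on N7 and O5 are gone.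

That leaves me with questions. Does the path run through an intermediate, or through a single saddle point? Where on the path does the transition state lie? How far have the two new bonds come there? How high is the climb?

I need conventions before I touch any number. On bonding: by bond order is meant the Wiberg bond order in the IAO basis, by charge the IAO charge. On energies: unless something else is named, an energy here is an electronic energy at B3LYP-D3(BJ)/def2-SVP in the gas phase, and a barrier is counted from the complex of the two partners.

I take the shape of the path as my starting question. In the calculation, the path runs in one stage. The reacting atoms form a ring of five atoms at the transition state.

Now I walk along the path and stop at the top. What I want to see there is the gap between the methylene carbon and its alkyne carbon, and the gap between the oxygen and the other alkyne carbon. The computed path has this: 44% into the stretch of the path in which the bonds change, the electronic energy at B3LYP-D3(BJ)/def2-SVP in the gas phase stands at 9.2 kcal/mol above the complex of the two partners; C3-C4 is 2.21 Å long (bond order 0.32), O5-C9 is 2.02 Å long (0.35).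

Is that the saddle point itself? Yes: the transition state comes at 44% of the stretch of the path in which the bonds change. How is that position to be judged? By the computed bond orders, judged by how far the bond changes have come, the transition state is early.

Which of the two new bonds has come further there? The calculation finds that C3-C4 and O5-C9 are about equally far along at the transition state.

Now the height. The climb comes out as a 9.2 kcal/mol barrier in electronic energy above the complex of the two partners at B3LYP-D3(BJ)/def2-SVP in the gas phase. On the same geometries, a second method gives a 9.9 kcal/mol barrier in electronic energy above the complex of the two partners at ωB97M-V/def2-TZVP//B3LYP-D3(BJ)/def2-SVP in the gas phase.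

I move on to the product end. There I look at the same two distances and at where the energy stands. Close to the end, 96% into the stretch of the path in which the bonds change, the electronic energy at B3LYP-D3(BJ)/def2-SVP in the gas phase stands at 26.5 kcal/mol below the complex of the two partners; C3-C4 is 1.58 Å long (bond order 0.93), O5-C9 is 1.43 Å long (1.00).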